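Here is the pair we are looking at, drawn in full: `CC(=O)/[CH:8]=[N+:4](/C)[O-:5].N#CC[C:7]#[CH:3]>>CC(=O)[C@@H:8]1[N:4](C)[O:5][C:7](CC#N)=[CH:3]1`. C8 carries an acetyl group and one hydrogen, and it is double-bonded to N4. N4 carries a methyl group and O5, with a positive formal charge on N4 and a negative one on O5. In the other molecule, C3 is the terminal carbon of the triple bond, and C7 carries the cyanomethyl group.

Reading across the arrow, C8-C3 forms and O5-C7 forms, so a ring of five atoms closes. C8-N4 drops to a single bond, and C3-C7 drops to a double bond. The step drawn here, read from left to right, is a 1,3-dipolar cycloaddition of a nitrone to an alkyne.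

From these structures alone, the forecaster reasoned that the acetyl group would lower the frontier orbital energies of the nitrone and make C8 more electrophilic. It reasoned that this should help the attack on an alkyne that the remote cyano group would activate only mildly. The forecaster argued that an s-trans carbonyl would keep its oxygen away from O5 and should ease the repulsion between the dipoles. The forecaster reasoned that two pi bonds would give way to two sigma bonds and a ring, and that this should release energy. It expected the lost conjugation between the acetyl group and the nitrone to take some of that back, and it expected the weak nitrogen-oxygen bond of the ring to do the same.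

How high does the climb go, then? Energies are given in electronic energy at ωB97M-V/def2-TZVP//B3LYP-D3(BJ)/def2-SVP in the gas phase and a barrier is counted from the separated molecules, unless something else is named. The saddle point stands at a barrier of 9.1 kcal/mol in electronic energy above the separated molecules at ωB97M-V/def2-TZVP//B3LYP-D3(BJ)/def2-SVP in the gas phase. The blind forecast of 16.0 kcal/mol for the barrier in electronic energy above the separated molecules at ωB97M-V/def2-TZVP//B3LYP-D3(BJ)/def2-SVP in the gas phase came out 6.9 kcal/mol too high.

Now we leave the structures where they are and change the method on the board. Level after level on the same structures (the saddle point and the minima on both sides, from B3LYP-D3(BJ)/def2-SVP), the barrier in electronic energy above the separated molecules in the gas phase reads 5.7 kcal/mol at B3LYP-D3(BJ)/def2-SVP, 4.9 kcal/mol at B3LYP-D3(BJ)/6-31G(d), 6.3 kcal/mol at M06-2X/6-31G(d), 7.9 kcal/mol at PBE0-D3(BJ)/def2-TZVP and 9.1 kcal/mol at ωB97M-V/def2-TZVP. We take the swaps one by one against the level of the geometry. On the first swap, in electronic energy in the gas phase, the change from B3LYP-D3(BJ)/def2-SVP to B3LYP-D3(BJ)/6-31G(d)//B3LYP-D3(BJ)/def2-SVP moves the barrier, counted from the separated molecules, by 0.8 kcal/mol: the two values count as about the same. On the second, in electronic energy in the gas phase, the change from B3LYP-D3(BJ)/def2-SVP to M06-2X/6-31G(d)//B3LYP-D3(BJ)/def2-SVP moves the barrier, counted from the separated molecules, by 0.6 kcal/mol: the two values count as about the same. On the third, in electronic energy in the gas phase, the change from B3LYP-D3(BJ)/def2-SVP to PBE0-D3(BJ)/def2-TZVP//B3LYP-D3(BJ)/def2-SVP raises the barrier, counted from the separated molecules, by 2.2 kcal/mol.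

Where does the step lead? The step delivers a reaction energy of -44.2 kcal/mol in electronic energy between the minima at the two ends of the path at ωB97M-V/def2-TZVP//B3LYP-D3(BJ)/def2-SVP in the gas phase. We also have a reaction energy of -38.8 kcal/mol in electronic energy between the minima at the two ends of the path at B3LYP-D3(BJ)/def2-SVP in the gas phase. We add a reaction energy of -53.3 kcal/mol in electronic energy between the separate, relaxed molecules of the two sides at ωB97M-V/def2-TZVP//B3LYP-D3(BJ)/def2-SVP in the gas phase. The blind forecast of -41.0 kcal/mol for the reaction energy in electronic energy between the separate, relaxed molecules of the two sides at ωB97M-V/def2-TZVP//B3LYP-D3(BJ)/def2-SVP in the gas phase came out 12.3 kcal/mol too high.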